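The structures as drawn, `N#CC[N:6]=[N+:7]=[N-:8].CCOC(=O)[C:5]#[CH:3]>>CCOC(=O)[c:5]1[n:6](CC#N)[n:7][n:8][cH:3]1`, show what sits at each reacting atom: a cyanomethyl group on N6 of the azide, an ethyl ester group on C5 of the alkyne, and a hydrogen on C3. As drawn, from left to right, this step is a 1,3-dipolar cycloaddition of an azide to an alkyne.

The azide `N#CC[N:6]=[N+:7]=[N-:8]` is a chain of three nitrogen atoms, N6, N7 and N8, with a formal positive charge on N7 and a formal negative charge on N8. N6 is bonded to a methylene carbon, and that carbon carries the cyano group. The cyano group therefore stands one carbon away from the reacting nitrogen, and its triple bond is absent from the bonds that change. N7 and N8 carry no substituent. N8 is the open end of the chain, and N7 is the middle nitrogen between N6 and N8.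

The alkyne `CCOC(=O)[C:5]#[CH:3]` is ethyl propiolate. Its triple bond joins C5 to C3, and the two ends differ as drawn. C3 bears a hydrogen, while C5 is bonded directly to the carbonyl carbon of the ester group. The ethoxy group lies one atom further out, on that carbonyl carbon.

Two new bonds join the partners. N6-C5 forms between the azide nitrogen that bears the cyanomethyl group and the alkyne carbon that bears the ester group. N8-C3 forms between the open end of the azide and the alkyne carbon that bears the hydrogen. No bond breaks as drawn, and every atom of both reactants reappears in the product `CCOC(=O)[c:5]1[n:6](CC#N)[n:7][n:8][cH:3]1`.

The product is a triazole, a five-membered ring of three nitrogen atoms and two carbon atoms. Going round it, the atoms run C5, N6, N7, N8 and C3, and C3 is bonded back to C5. The bond C5-C3, a triple bond in the alkyne, is now a bond of this ring, and N7-N8 lies in the ring as well. The ester group on C5 and the cyanomethyl group on N6 stand on neighbouring ring atoms. C3 still bears its hydrogen and is bonded to N8 and C5.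

At B3LYP-D3(BJ)/def2-SVP in the gas phase: electronic energies, counted from the complex of the two partners; a bond's progress is the share made of its change in Wiberg bond order between the path's two ends. 18.1 kcal/mol is the barrier, -72.9 kcal/mol the reaction energy. The saddle point has N6-C5 at 2.18 Å (bond order 0.26) and N8-C3 at 2.15 Å (bond order 0.32). At the saddle point the two forming bonds have come 22% of their way on the mean; its class, 145 steps computed alike, has a median of 22%, with eight of ten from 21% to 24%: this step lies at that median. Of these steps the half with a reaction energy of -66.6 kcal/mol or under has its saddle points at a median of 21%, the other half at 22%: within a point of each other: in this class the two halves do not part; this step is of the more downhill half. Three classes, computed alike and ordered by their median reaction energies, each with that median and, behind it, the median of how far the bonds have come at its saddle points: this step's class, 145 steps: -66.6 kcal/mol, 22%; a propargyl Claisen-type [3,3]-sigmatropic rearrangement to an allene, 120 steps: -24.9 kcal/mol, 38%; a 1,5-shift of an acyl group between the two oxygens of an enol ester of a 1,3-dicarbonyl compound, 73 steps: +0.3 kcal/mol, 50%. Within 2 points of the median of this step's class: there lie eight of ten or more of its steps, and so much a next step of the class has to allow for.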